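For the step `C=[C:1](/[C:7](O)=[CH:4]\O)[C:3](C)(C)[CH3:8]>>C[C:3](C)=[CH2:8].C=[C:1]=[C:7](O)[CH2:4]O`, which bonds change between which atoms, how far is the barrier corrected, and what margin serves for a further step of the same class? The bonds change in a ring of six reacting atoms at the saddle point: C1, C7, C4, H8, C8 and C3. This step is classed by the bonds that change in it: a carbon-hydrogen bond forms, a carbon-carbon bond breaks, a carbon-hydrogen bond breaks, two carbon-carbon single bonds become double bonds and a carbon-carbon double bond becomes a single bond; the other members are steps that start from one molecule, taken from two public data sets and computed anew, that share this pattern. Membership goes by the changing bonds and by which of them share an atom, not by what else the molecule bears; the largest member has 10 non-hydrogen atoms. The reactant is one open-chain molecule, a diene. C1 and C7 are joined by a single bond. C1 carries a terminal methylene group through a double bond, and its third neighbour is C3. C3 is a quaternary carbon: it bears two methyl groups and a third methyl carbon, C8, and H8 is one of the three hydrogens on C8. C7 bears a hydroxyl group and is double-bonded to C4. C4 bears a second hydroxyl group and one hydrogen. The hydrogen H8 passes from C8 to C4: the C8-H8 bond breaks and the C4-H8 bond forms. The C3-C1 bond breaks, and this divides the one molecule into two. C3-C8 rises to a double bond, C7-C1 rises to a double bond, and C7-C4 drops to a single bond. One product is isobutene, `[CH2:8]=[C:3](C)C`, in which C8 is now a methylene end. The other is the allene `C=[C:1]=[C:7](O)[CH2:4]O`, in which C1 now has two double bonds and C4 now bears two hydrogens and its hydroxyl group. B3LYP-D3(BJ)/def2-SVP, gas phase, for energies, geometries and harmonic frequencies alike; in this class one molecule passes through the saddle point, and both barriers count from the minimum at the reactant end of the path. Vibrations keep half a quantum each even at absolute zero: the zero-point energy; its change on the way to the saddle point goes into the barrier. This step's barrier is 68.1 kcal/mol in electronic energy and 63.0 kcal/mol with zero-point energy: a correction of -5.1 kcal/mol. 41 steps of the class are counted: their median correction is -4.3 kcal/mol, and four of five run from -5.2 kcal/mol to -3.6 kcal/mol; this step's correction lies inside that range. With 4.3 kcal/mol taken off, the electronic barrier met the barrier with zero-point energy within 0.9 kcal/mol in at least four of five counted steps; the same serves for a further step of the class. The rule's answer for this step is 63.8 kcal/mol, the calculated barrier 63.0 kcal/mol; they part by 0.8 kcal/mol: inside the margin.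

How often such an estimate holds was counted on some computed cases of the class; for further cases it may hold less often.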